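`COC(=O)c1ccc([C:3]#[C:8][CH2:5][O:7][S@@:9](C)=O)cc1`

C3-S9 has to be made and C5-O7 has to be broken in `COC(=O)c1ccc([C:3]#[C:8][CH2:5][O:7][S@@:9](C)=O)cc1>>COC(=O)c1ccc([C:3](=[C:8]=[CH2:5])[S@:9](C)(=O)=[O:7])cc1`.

As drawn, from left to right, this step is a [2,3] rearrangement of a propargyl sulfinate to an allenyl sulfone.

In the reactant, C3 is an alkyne carbon joined to a benzene ring, and that ring carries a methyl ester group para to C3. C3 is triply bonded to C8, the other alkyne carbon, and C8 is singly bonded to C5, a methylene carbon with two hydrogens. C5 carries O7, and O7 is singly bonded to S9. S9 is the sulfinyl sulfur: it bears a methyl group and a doubly bonded oxygen, holds a lone pair, and is drawn as a stereocentre. In the product, C3 carries the aryl ring and the new bond to S9. C3-C8 is a double bond there, and C8-C5 rises to a double bond, which leaves C8 with two double bonds as the middle carbon of an allene and C5 as its methylene end. O7 has lost C5 and is bonded to S9 alone, and O7-S9 rises to a double bond. S9 now bears two doubly bonded oxygens, the methyl group and C3. At the saddle point the reacting atoms C3, C8, C5, O7 and S9 form a ring of five atoms.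

The geometries are those optimised in the gas phase, and a solvent model enters by single-point energies on them; every barrier is taken from the reactant at its lowest located minimum; every barrier here is an electronic energy at B3LYP-D3(BJ)/def2-SVP. From the gas phase to a conductor-like polarizable continuum model of acetonitrile this step's barrier goes from 33.5 kcal/mol to 30.6 kcal/mol, a shift of -2.9 kcal/mol with the change of medium. Across the 79 steps counted in this class, the median shift of the barrier is -1.9 kcal/mol; eight of ten lie between -3.1 kcal/mol and -1.3 kcal/mol; this step is one of the counted; it lies within that span. For a further step that belongs to this class, to get the barrier in the conductor-like model of acetonitrile, take 1.9 kcal/mol off the one in the gas phase, the margin being 1.2 kcal/mol, the farthest that the span runs from its median; the margin speaks of the shift alone and leaves open whether the continuum model is right; with 1.2 kcal/mol of margin on 1.9 kcal/mol, eight cases of ten share the sign of the shift, while its size runs from -3.1 kcal/mol to -1.3 kcal/mol. With this step's own numbers the rule reads 33.5 kcal/mol less 1.9 kcal/mol, or 31.6 kcal/mol, and the calculation in the conductor-like model of acetonitrile has 30.6 kcal/mol; the gap, 1.0 kcal/mol, lies inside the margin; the barrier in the gas phase, left as it is, lies 2.9 kcal/mol from the value computed in the conductor-like model of acetonitrile. The def2-SVP basis is too small for the bonds of oxidised sulfur. With the geometries unchanged, a better level, ωB97M-V/def2-TZVP, gives this step a gas-phase barrier of 27.7 kcal/mol.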